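`CC(=O)[C:8]#[N+:5][N-:3]C.[CH2:4]=[O:7]`

An acetyl group sits on C8 and a methyl group on N3 in the reaction as drawn: `CC(=O)[C:8]#[N+:5][N-:3]C.[CH2:4]=[O:7]>>CC(=O)[C:8]1=[N:5][N:3](C)[CH2:4][O:7]1`. The step drawn here, read from left to right, is a 1,3-dipolar cycloaddition of a nitrile imine to a carbonyl group. The nitrile imine `C[N-:3][N+:5]#[C:8]C(C)=O` is a chain of three reacting atoms, C8, N5 and N3. C8 is bound to N5 by a triple bond, and its other neighbour is the carbonyl carbon of the acetyl group. N5 carries the formal positive charge and bears no substituent: its only neighbours are C8 and N3. N3 carries the formal negative charge and bears the methyl group. The carbonyl partner is formaldehyde, `[CH2:4]=[O:7]`, which brings C4 and O7, joined by a double bond. C4 bears two hydrogens, and O7 is a terminal oxygen. The acetyl group places a second carbonyl group next to C8, and its atoms stay unlabelled and unchanged as drawn.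

Between these two molecules two bonds form. C8-O7 joins the carbon end of the chain to the oxygen of formaldehyde, and N3-C4 joins the nitrogen end to the carbon of formaldehyde. In the same step C8-N5 drops to a double bond and O7-C4 drops to a single bond. No bond in the drawing breaks. N3-N5 is drawn as a single bond on both sides. At the saddle point the reacting atoms C8, N5, N3, C4 and O7 form a ring of five atoms.

The product is `CC(=O)[C:8]1=[N:5][N:3](C)[CH2:4][O:7]1`. Its ring runs from C8 through N5, N3, C4 and O7 back to C8, five atoms in all. C8 bears the acetyl group and is bound to O7 and, by a double bond, to N5. N3 keeps its methyl group and has C4 as its third neighbour. C4 keeps its two hydrogens and stands between N3 and O7. The product is drawn with no formal charges. Both substituents of the nitrile imine end on this ring, the acetyl group on carbon and the methyl group on nitrogen.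

At B3LYP-D3(BJ)/def2-SVP in the gas phase: electronic energies, counted from the complex of the two partners; a bond's progress is the share made of its change in Wiberg bond order between the path's two ends. This step's barrier is 6.9 kcal/mol and its reaction energy -45.4 kcal/mol. The saddle point in numbers: C8-O7 2.17 Å (bond order 0.20) and N3-C4 2.12 Å (bond order 0.33). On the mean the two forming bonds have come 25% of their way at the saddle point; the 54 steps of its class computed alike show a median of 26%, eight of ten between 25% and 29%: this step lies at the lower edge of that span, within a point of its end. Of these steps the half with a reaction energy of -42.9 kcal/mol or under has its saddle points at a median of 26%, the other half at 27%: within a point of each other: in this class the two halves do not part; this step is of the more downhill half. Three classes computed alike, in the order of their median reaction energies, each with that median and with the median of how far the bonds have come at its saddle points: this step's class, 54 steps: -42.9 kcal/mol, 26%; a ring closure of an alpha-diazoimine to a 1,2,3-triazole, 70 steps: -21.4 kcal/mol, 20%; a Cope rearrangement, 509 steps: -2.0 kcal/mol, 49%. Eight of ten or more of the steps of this step's class keep within 3 points of its median; allow for as much on a next step of the class.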